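Trust nothing that the drawing cannot show, and begin with the drawing: `Fc1c(F)c(F)c([N:9]=[N+:4]=[N-:5])c(F)c1F.COC[C:7]#[CH:1]>>COC[c:7]1[n:9](-c2c(F)c(F)c(F)c(F)c2F)[n:4][n:5][cH:1]1`. N9 is the azide nitrogen that carries the benzene ring, and that ring has a fluorine atom on each of its five remaining carbons. N4 is the central nitrogen, with the formal plus charge. N5 stands at the open end of the chain, with the formal minus charge and no further substituent. In the other molecule, C7 bears the methoxymethyl group, and C1, its neighbour across the triple bond, bears a single hydrogen. So the two ends of each reacting unit differ in what they carry: on one side the fluorinated ring against nothing, on the other the methoxymethyl group against hydrogen.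

Now compare the two sides of the arrow. The product as drawn joins C7 to N9 and C1 to N5, and N9-C7 and N5-C1 are the two new bonds. The fluorinated ring stays on N9 and the methoxymethyl group stays on C7, which puts these two groups on neighbouring ring atoms. The drawn product holds a five-membered ring of three nitrogens and two carbons.

As drawn, from left to right, this step is a 1,3-dipolar cycloaddition of an azide to an alkyne.

An arrow says nothing about the atoms on the way, and from here on every number comes from the calculation. Unless the sentence names something else, read every energy as electronic energy at B3LYP-D3(BJ)/def2-SVP in the gas phase and every barrier as measured from the complex of the two partners. Bond orders are Wiberg bond orders in the IAO basis and charges are IAO charges.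

Take the pairs N9 and C7, N5 and C1. How far apart do they stand at a point on the climb? 24% of the way along the stretch of the path in which the bonds change, the electronic energy at B3LYP-D3(BJ)/def2-SVP in the gas phase lies 18.3 kcal/mol above the complex of the two partners; N9-C7 measures 2.29 Å (bond order 0.19), N5-C1 measures 2.18 Å (0.26).

One point is one point, and a sceptic wants the top itself. Where does the transition state lie? The transition state comes at 30% of the stretch of the path in which the bonds change. And how high is it? The calculation gives an 18.8 kcal/mol barrier at B3LYP-D3(BJ)/def2-SVP in the gas phase, in electronic energy, above the complex of the two partners. Beside it stands a 22.1 kcal/mol barrier at ωB97M-V/def2-TZVP//B3LYP-D3(BJ)/def2-SVP in the gas phase, in electronic energy, above the complex of the two partners.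

A height tells nothing yet about the new bonds. How far have N9-C7 and N5-C1 come at the transition state, by their bond orders? The two forming bonds have made 22% of their change in bond order at the transition state, on average: by that measure (under 40% early, over 60% late) it is early; where it lies on the way, in per cent of the stretch, is another measure. Along the path the bonds change in one stage.

Check the same two pairs again, N9 with C7 and N5 with C1, on the far side of the top. What do they measure there? 76% of the way along the stretch of the path in which the bonds change, the electronic energy at B3LYP-D3(BJ)/def2-SVP in the gas phase lies 20.7 kcal/mol below the complex of the two partners; N9-C7 measures 1.77 Å (bond order 0.84), N5-C1 measures 1.51 Å (1.08). At 76% of that stretch the path is not yet at its end: the energy there lies 41.6 kcal/mol above the minimum at the product end of the path. For the step as drawn, the calculation finds a reaction energy of -62.3 kcal/mol at B3LYP-D3(BJ)/def2-SVP in the gas phase, in electronic energy, between the minima at the two ends of the path.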